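The first molecule is a diazo compound whose diazo carbon also carries a methyl ester group and a cyano group; the second is acrylamide, a terminal alkene bearing a primary amide group. The labelled reaction is `COC(=O)[C:9](C#N)=[N+:3]=[N-:2].NC(=O)[CH:1]=[CH2:8]>>COC(=O)[C@:9]1(C#N)[N:3]=[N:2][CH2:8][C@@H:1]1C(N)=O`. Two bonds form, C9-C1 and N2-C8, and the product as drawn is a five-membered ring that holds a nitrogen-nitrogen double bond. In the calculation, where the path begins, the two partners lie side by side in one complex.

Reactant end of the path, transition state, product end: in that order, the labelled atoms' IAO charges, at B3LYP-D3(BJ)/def2-SVP, in e: C9 -0.15, -0.06, 0.01; N3 0.26, 0.10, -0.10; N2 -0.01, -0.02, -0.06; C1 -0.19, -0.18, -0.17; C8 -0.24, -0.25, -0.17. N3 is the central nitrogen of the diazo group, drawn with a formal positive charge between the diazo carbon and the terminal nitrogen; the largest shift toward negative charge among the labelled atoms on the way to the transition state is N3's: 0.16 e.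

Once more in the order reactant end of the path, transition state, product end, the bonds that change have these Wiberg orders (IAO basis, at B3LYP-D3(BJ)/def2-SVP): C9-C1 0.00, 0.32, 0.93; N2-C8 0.00, 0.47, 1.00; C9-N3 1.28, 1.16, 0.92; C1-C8 1.93, 1.44, 0.98; N3-N2 2.47, 2.24, 1.98. A synchronicity of 1 would mean that the bonds that form or break (C9-C1 and N2-C8) have all gone through the same share of their change in bond order at the transition state; it is 0.85, and the bonds that only change their order are not counted in it. N2-C8 joins the terminal nitrogen of the diazo group to the methylene end of the alkene, and N2-C8 makes up 54% of the stretching of the two forming bonds in the transition state's imaginary mode (446i cm-1): the largest share. Both of the changing bonds of the diazo group end at N3, one to the carbon that carries the ester and cyano groups and one to the terminal nitrogen. Reactant end of the path, transition state, product end: in that order, the sum of the Wiberg orders of the changing bonds that end at one atom: N3 (C9-N3 and N3-N2): 3.75, 3.40, 2.90, the transition state's neither the lowest nor the highest of the three by as much as 0.10. For this ring closure between the diazo group and the alkene carbons, the computed energy profile has a barrier of 16.7 kcal/mol in electronic energy above the separated molecules at ωB97M-V/def2-TZVP//B3LYP-D3(BJ)/def2-SVP in the gas phase.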